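`c1ccc(C[n:9]2[n:8][n:6][c:7](-c3ccccc3)[n:3]2)cc1`

Start with what you can read off the drawing. The five-membered ring holds four nitrogens and one carbon. A benzyl group sits on N9, a phenyl group sits on C7, and N3 lies between those two atoms. Here is the step: `c1ccc(C[n:9]2[n:8][n:6][c:7](-c3ccccc3)[n:3]2)cc1>>c1ccc(C[N-:9][N+:3]#[C:7]c2ccccc2)cc1.[N:8]#[N:6]`. Which bonds go? C7-N6 and N9-N8 break. N8 and N6 leave as dinitrogen, and the chain N9, N3, C7 stays behind, with a formal minus on N9 and a formal plus on N3. The step drawn here, read from left to right, is a loss of dinitrogen from a 2,5-disubstituted tetrazole to a nitrile imine.

How high should this climb be? The forecaster reasoned that an aromatic ring would be costly to dismantle. The forecaster expected the phenyl group on C7 to spread the developing dipole and ease the barrier. And the overall balance? The forecaster expected an uphill reaction in electronic energy, because the lost ring bonds would be only partly repaid by the triple bond of dinitrogen and the nitrile imine.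

Now let us fix our terms: what follows is electronic energy at ωB97M-V/def2-TZVP on geometries from B3LYP-D3(BJ)/def2-SVP in the gas phase wherever nothing else is named, with each barrier counted from the reactant at its lowest located minimum. How high is the saddle point, then? The calculation finds a 50.3 kcal/mol barrier in electronic energy above the reactant at its lowest located minimum at ωB97M-V/def2-TZVP//B3LYP-D3(BJ)/def2-SVP in the gas phase. The blind forecast of 38.0 kcal/mol for the barrier in electronic energy above the reactant at its lowest located minimum at ωB97M-V/def2-TZVP//B3LYP-D3(BJ)/def2-SVP in the gas phase was 12.3 kcal/mol too low.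

Now walk through the kinds of energy. Zero-point energy is the vibrational energy that a molecule keeps even at absolute zero. With that term included, you have a 46.6 kcal/mol barrier in electronic energy with zero-point energy above the reactant at its lowest located minimum at ωB97M-V/def2-TZVP//B3LYP-D3(BJ)/def2-SVP in the gas phase. What about enthalpy? Here you arrive at a 47.3 kcal/mol barrier in enthalpy above the reactant at its lowest located minimum at ωB97M-V/def2-TZVP//B3LYP-D3(BJ)/def2-SVP in the gas phase. And free energy? The computed value is a 45.6 kcal/mol barrier in free energy (harmonic, 1 atm) above the reactant at its lowest located minimum at ωB97M-V/def2-TZVP//B3LYP-D3(BJ)/def2-SVP in the gas phase. Change the treatment of the low modes and you have a 45.9 kcal/mol barrier in free energy (low modes after Grimme, 1 atm) above the reactant at its lowest located minimum at ωB97M-V/def2-TZVP//B3LYP-D3(BJ)/def2-SVP in the gas phase. Then change the standard state. The harmonic treatment gives a 45.6 kcal/mol barrier in free energy (harmonic, 1 M) above the reactant at its lowest located minimum at ωB97M-V/def2-TZVP//B3LYP-D3(BJ)/def2-SVP in the gas phase. The low-mode treatment gives a 45.9 kcal/mol barrier in free energy (low modes after Grimme, 1 M) above the reactant at its lowest located minimum at ωB97M-V/def2-TZVP//B3LYP-D3(BJ)/def2-SVP in the gas phase.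

From where do you count? The minimum at the reactant end of the path is a starting point of its own, and from it you get a 50.3 kcal/mol barrier in electronic energy above the minimum at the reactant end of the path at ωB97M-V/def2-TZVP//B3LYP-D3(BJ)/def2-SVP in the gas phase.

Where does the step lead? The step has a reaction energy of 23.5 kcal/mol in electronic energy between the minima at the two ends of the path at ωB97M-V/def2-TZVP//B3LYP-D3(BJ)/def2-SVP in the gas phase. It also has a reaction energy of 22.1 kcal/mol in electronic energy between the minima at the two ends of the path at B3LYP-D3(BJ)/def2-SVP in the gas phase. The calculation adds a reaction energy of 25.6 kcal/mol in electronic energy between the separate, relaxed molecules of the two sides at ωB97M-V/def2-TZVP//B3LYP-D3(BJ)/def2-SVP in the gas phase. The blind forecast of 20.0 kcal/mol for the reaction energy in electronic energy between the separate, relaxed molecules of the two sides at ωB97M-V/def2-TZVP//B3LYP-D3(BJ)/def2-SVP in the gas phase was 5.6 kcal/mol too low.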